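`Fc1cccc([C@@H:6]2[CH:4]=[C:7](C(F)(F)F)[O:8]2)c1>>Fc1cccc(/[CH:6]=[CH:4]/[C:7](C(F)(F)F)=[O:8])c1`
`C[Si](C)(C)[C@H:6]1[CH:4]=[C:7](C(F)(F)F)[O:8]1>>C[Si](C)(C)/[CH:6]=[CH:4]/[C:7](C(F)(F)F)=[O:8]`
Each of the two reactions drawn here, read from left to right, is a four-electron ring opening of a 2H-oxete.

One thing differs between the two structures: the group on C6, a 3-fluorophenyl ring in the 3-fluorophenyl member and a trimethylsilyl group in the trimethylsilyl member. The 3-fluorophenyl ring is joined to C6 through a ring carbon, with its fluorine meta to that attachment point. The trimethylsilyl group is joined to C6 through silicon, which carries three methyl groups. Everything else in the drawings is shared.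

Each reactant is a four-membered ring of three carbons and one oxygen, with one carbon-carbon double bond inside it. Going round the ring: C6, C4, C7, O8, back to C6. C6 is the saturated ring carbon and carries one hydrogen beside the varied group, C4 carries one hydrogen, and C7 carries a trifluoromethyl group.

In both members O8-C6 breaks, and that opens the ring. No bond forms between atoms that were apart. Along the chain, C7-C4 drops to a single bond, C4-C6 rises to a double bond and O8-C7 rises to a double bond. The varied group sits directly on C6, an atom at one end of the bond that breaks. Each product is an open-chain ketone: C7 is the carbonyl carbon and keeps its trifluoromethyl group, and the varied group on C6 stands trans to C7 across the new alkene.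

The energies at both levels rest on the geometries optimised at B3LYP-D3(BJ)/def2-SVP; no lower barrier is named where the two lie within 1.0 kcal/mol; both members' barriers are counted from the reactant at its lowest located minimum; every barrier below is an electronic energy in the gas phase. The barriers at B3LYP-D3(BJ)/def2-SVP are 15.8 kcal/mol for the 3-fluorophenyl member and 25.5 kcal/mol for the trimethylsilyl member: the two lie 9.7 kcal/mol apart, and the 3-fluorophenyl member has the lower barrier. The 3-fluorophenyl member comes to a barrier of 20.0 kcal/mol at ωB97M-V/def2-TZVP, the trimethylsilyl member to one of 28.3 kcal/mol; the 3-fluorophenyl member's is the lower by 8.3 kcal/mol. The barriers move by +4.2 kcal/mol for the 3-fluorophenyl member and by +2.8 kcal/mol for the trimethylsilyl member between B3LYP-D3(BJ)/def2-SVP and ωB97M-V/def2-TZVP; with its sign, as the trimethylsilyl member's barrier less the 3-fluorophenyl member's, the gap reads +9.7 kcal/mol and then +8.3 kcal/mol: a move of 1.4 kcal/mol. Taking the counted pairs of the class together, 368 pairs of 264 reactions, the sizes of the moves have these medians: 3.5 kcal/mol for a barrier, 0.3 kcal/mol for a gap; for eight of ten gaps the move is 1.5 kcal/mol or less; among the 296 pairs with a called gap at B3LYP-D3(BJ)/def2-SVP the order is the same at ωB97M-V/def2-TZVP for 279, the other way round for none and too close to call for 17; the count holds this pair too. As for a further pair of this class, the estimate of the gap at ωB97M-V/def2-TZVP is the gap at B3LYP-D3(BJ)/def2-SVP, to within 1.5 kcal/mol in eight cases of ten; against a gap's 0.3 kcal/mol, a barrier's own median move is 3.5 kcal/mol: twice as much or more; these numbers are on the change of level alone, not on how true either level is. Here the gap moves by 1.4 kcal/mol and so lies within the 1.5 kcal/mol that eight of ten keep; the 3-fluorophenyl member has the lower barrier at B3LYP-D3(BJ)/def2-SVP and at ωB97M-V/def2-TZVP alike: the order holds.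

How often such an estimate holds was counted on some computed cases of the class; for further cases it may hold less often.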